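Two bonds have to be made in `N#Cc1ccc([N:7]=[N+:8]=[N-:6])cc1.O=C[CH:2]=[CH2:3]>>N#Cc1ccc([N:7]2[N:8]=[N:6][C@@H:2](C=O)[CH2:3]2)cc1`: N7-C3 and N6-C2. No bond breaks outright as drawn; C3-C2 drops to a single bond, and N7-N8 drops to a single bond. N7 is the azide nitrogen that carries the ring with the cyano group, and N6 is the terminal nitrogen. C3 is the methylene end of the alkene, and C2 bears the carbonyl group. The product holds N7, N8, N6, C2 and C3 in a five-membered ring.

As drawn, from left to right, this step is a 1,3-dipolar cycloaddition of an azide to an alkene.

The saddle point and the minima on both sides were optimised at B3LYP-D3(BJ)/def2-SVP, in the gas phase. At the saddle point the reacting atoms form a ring of five atoms, and the aldehyde carbonyl group is s-cis to the reacting C3-C2 double bond. Every other level discussed here is a single point on those optimised structures. Two questions are open. How high is the barrier at each level, and how far does each value lie from the value at the level of the optimisation?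

What follows is electronic energy at B3LYP-D3(BJ)/def2-SVP in the gas phase, with each barrier counted from the separated molecules, wherever nothing else is named. The optimised saddle point stands at a barrier of 10.9 kcal/mol above the separated molecules, in electronic energy at B3LYP-D3(BJ)/def2-SVP in the gas phase. The first single point on these structures gives a barrier of 16.4 kcal/mol above the separated molecules, in electronic energy at B3LYP/6-31G(d)//B3LYP-D3(BJ)/def2-SVP in the gas phase. The next level keeps that basis set and returns a barrier of 10.0 kcal/mol above the separated molecules, in electronic energy at B3LYP-D3(BJ)/6-31G(d)//B3LYP-D3(BJ)/def2-SVP in the gas phase. A third level goes back to the basis set of the optimisation, with another functional, and comes to a barrier of 10.5 kcal/mol above the separated molecules, in electronic energy at PBE0-D3(BJ)/def2-SVP//B3LYP-D3(BJ)/def2-SVP in the gas phase. The final single point brings in a new functional and a new basis set, and there the saddle point stands at a barrier of 17.2 kcal/mol above the separated molecules, in electronic energy at ωB97M-V/def2-TZVP//B3LYP-D3(BJ)/def2-SVP in the gas phase.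

Now the reaction energies. The optimised minima give a -26.1 kcal/mol reaction energy between the separate, relaxed molecules of the two sides, in electronic energy at B3LYP-D3(BJ)/def2-SVP in the gas phase. The first single point on them returns a -21.5 kcal/mol reaction energy between the separate, relaxed molecules of the two sides, in electronic energy at B3LYP/6-31G(d)//B3LYP-D3(BJ)/def2-SVP in the gas phase, and the second a -27.4 kcal/mol reaction energy between the separate, relaxed molecules of the two sides, in electronic energy at B3LYP-D3(BJ)/6-31G(d)//B3LYP-D3(BJ)/def2-SVP in the gas phase. Then come a -34.4 kcal/mol reaction energy between the separate, relaxed molecules of the two sides, in electronic energy at PBE0-D3(BJ)/def2-SVP//B3LYP-D3(BJ)/def2-SVP in the gas phase and a -28.6 kcal/mol reaction energy between the separate, relaxed molecules of the two sides, in electronic energy at ωB97M-V/def2-TZVP//B3LYP-D3(BJ)/def2-SVP in the gas phase.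

What remains is the second question, taken in the same order of levels. To begin, going from B3LYP-D3(BJ)/def2-SVP to B3LYP/6-31G(d)//B3LYP-D3(BJ)/def2-SVP, in electronic energy in the gas phase, raises the barrier, counted from the separated molecules, by 5.5 kcal/mol. Next, going from B3LYP-D3(BJ)/def2-SVP to B3LYP-D3(BJ)/6-31G(d)//B3LYP-D3(BJ)/def2-SVP, in electronic energy in the gas phase, moves the barrier, counted from the separated molecules, by 0.9 kcal/mol: the two values count as about the same. For the third level, going from B3LYP-D3(BJ)/def2-SVP to PBE0-D3(BJ)/def2-SVP//B3LYP-D3(BJ)/def2-SVP, in electronic energy in the gas phase, moves the barrier, counted from the separated molecules, by 0.4 kcal/mol: the two values count as about the same. Finally, going from B3LYP-D3(BJ)/def2-SVP to ωB97M-V/def2-TZVP//B3LYP-D3(BJ)/def2-SVP, in electronic energy in the gas phase, raises the barrier, counted from the separated molecules, by 6.3 kcal/mol.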